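Take a look at the drawing with me: `O=c1o[cH:5][cH:8][cH:7][cH:4]1.C1CC1[CH:3]=[CH2:6]>>O=C1O[C@H:5]2[CH:8]=[CH:7][C@@H:4]1[CH2:6][C@H:3]2C1CC1`. In the six-membered ring on the left, C4 stands next to the carbonyl carbon and C5 stands next to the ring oxygen. On the alkene, C3 carries the cyclopropyl group and C6 is a bare methylene end. As drawn, from left to right, this step is a Diels-Alder reaction of a 2-pyrone with an alkene.

Two bonds form, C4-C6 and C5-C3, so C6 and C3 end up as a bridge between C4 and C5. C7-C8 rises to a double bond, and C6-C3, C4-C7 and C5-C8 drop to single bonds. On the right you still find the carbonyl carbon linking C4 to the ring oxygen on C5.

What would you expect from these structures alone? The forecaster reasoned that the lactone would pull electron density out of the diene. It thought that the cyclopropyl group would push mildly toward the alkene and leave C6 the more nucleophilic end. It mistook C4 for the diene's electrophilic end, which in this pyrone is C5, and on that basis reasoned that C6 should pair with C4, so the C4-C6 bond should run ahead of C5-C3. The forecaster concluded that both bonds would form through a single transition state with no intermediate, so that the path would run in one stage. The forecaster judged that neither partner would be strongly activated, and it thought that the diene would have to give up some stabilization from the lactone ring. The forecaster inferred the height of the barrier from those two points. The forecaster pictured a central transition state.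

Now the path itself. Before we walk it, one convention: unless something else is named, an energy here is an electronic energy at B3LYP-D3(BJ)/def2-SVP in the gas phase, and a barrier is counted from the complex of the two partners. Likewise, bond orders are Wiberg bond orders in the IAO basis.

Where does the transition state lie? The transition state comes at 48% of the stretch of the path in which the bonds change. Keep your eye on C4-C6 and C5-C3 there: 48% into the stretch of the path in which the bonds change, the electronic energy at B3LYP-D3(BJ)/def2-SVP in the gas phase stands at 23.9 kcal/mol above the complex of the two partners; C4-C6 is 2.21 Å long (bond order 0.39), C5-C3 is 2.20 Å long (0.38). The blind forecast that the transition state would be central does not hold: judged by how far the bond changes have come, the transition state is early.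

Do C4-C6 and C5-C3 change one after the other? At the transition state, C4-C6 and C5-C3 are about equally far along. C4-C6 reaches half of its change at 54% of the stretch of the path in which the bonds change, and C5-C3 reaches half of its change at 55% of that stretch. On the sequence of the two bonds, the blind forecast that C4-C6 would change before C5-C3 along the path does not hold: along the path C4-C6 and C5-C3 change together.

How high is the barrier? The calculation gives a 26.4 kcal/mol barrier in electronic energy above the complex of the two partners at ωB97M-V/def2-TZVP//B3LYP-D3(BJ)/def2-SVP in the gas phase. Next to that stands a 23.9 kcal/mol barrier in electronic energy above the complex of the two partners at B3LYP-D3(BJ)/def2-SVP in the gas phase. The blind forecast of 25.0 kcal/mol for the barrier in electronic energy above the complex of the two partners at B3LYP-D3(BJ)/def2-SVP in the gas phase was 1.1 kcal/mol too high, which counts as a hit.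

And the shape of the whole path? The blind forecast that the path would run in one stage holds: the path runs in one stage.

Now look at C4-C6 and C5-C3 once more: 76% into the stretch of the path in which the bonds change, the electronic energy at B3LYP-D3(BJ)/def2-SVP in the gas phase stands at 11.0 kcal/mol above the complex of the two partners; C4-C6 is 1.93 Å long (bond order 0.75), C5-C3 is 1.89 Å long (0.76). The point at 76% of that stretch is not the path's end: its energy stands 30.2 kcal/mol above the minimum at the product end of the path. The step as a whole has a -19.2 kcal/mol reaction energy in electronic energy between the minima at the two ends of the path at B3LYP-D3(BJ)/def2-SVP in the gas phase.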